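In `N[O:4][CH2:1][CH:3](N)[CH:6]=O>>N[CH:3]=[CH2:1].N[O:4][CH:6]=O`, one amino group sits on O4 and a second on C3, and the aldehyde carbon C6 is joined directly to C3. This step is classed by the bonds that change in it: a carbon-oxygen bond forms, a carbon-carbon bond breaks, a carbon-oxygen bond breaks and a carbon-carbon single bond becomes a double bond; the other members are steps that start from one molecule, taken from two public data sets and computed anew, that share this pattern. For the class it counts which bonds change and which of them share an atom, nothing else in the molecule; no member has more than 10 non-hydrogen atoms.

What is the starting molecule? `N[O:4][CH2:1][CH:3](N)[CH:6]=O` is an open chain of three carbons, C1, C3 and C6. C1 is a methylene carbon bound to O4, and O4 carries its amino nitrogen through a single bond. C3 is the middle carbon and bears one hydrogen. C6 bears one hydrogen and a doubly bonded oxygen.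

Which bonds change? C6-O4 forms, joining the aldehyde carbon to the oxygen that carries the amino group. C3-C6 breaks, which detaches the aldehyde carbon from the chain. C1-O4 breaks, which takes the oxygen off the methylene carbon. C3-C1 rises to a double bond.

Which atoms take part at the saddle point? C1, C3, C6 and O4 are the reacting atoms, and there they form a ring of four atoms.

What comes out? One molecule becomes two. `[CH2:1]=[CH:3]N` carries the new double bond, with C3 bearing the amino group and one hydrogen, and C1 bearing two hydrogens. `N[O:4][CH:6]=O` has C6 bearing hydrogen, the carbonyl oxygen and O4.

Geometries from B3LYP-D3(BJ)/def2-SVP; on them electronic energies in the gas phase, barriers from the minimum at the reactant end of the path. At B3LYP/def2-SVP this step's barrier is 57.1 kcal/mol, at B3LYP-D3(BJ)/def2-SVP 56.7 kcal/mol: a move by -0.4 kcal/mol. Eight of ten of the 343 steps of its class computed alike show a move between -0.8 kcal/mol and +0.4 kcal/mol, with a median of -0.1 kcal/mol: this step lies inside that span. In the median the class hardly moves, by -0.1 kcal/mol: what matters is the allowance; the barrier at B3LYP-D3(BJ)/def2-SVP of a next step computed alike is estimated by its barrier at B3LYP/def2-SVP with the class's median added, give or take 0.7 kcal/mol: it held in eight of ten or more of these steps. Taken as it is, this step's barrier at B3LYP/def2-SVP misses the one at B3LYP-D3(BJ)/def2-SVP by 0.4 kcal/mol; with the median added it reads 57.0 kcal/mol and misses by 0.3 kcal/mol: within the allowance. The 343 steps counted include this step.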